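`CC(C)(C)[C:6]1=[C:4](C(F)F)[C:8](=[O:5])[C:3](=[O:2])[O:1]1`

A tert-butyl group sits on C6 and the varied group on C4 of a five-membered ring, closed in the order O1, C3, C8, C4, C6. C3 and C8 each carry a carbonyl oxygen, and a double bond joins C4 and C6. The two reactants are `CC(C)(C)[C:6]1=[C:4](C(F)F)[C:8](=[O:5])[C:3](=[O:2])[O:1]1`, with a difluoromethyl group on C4, and `CC(C)(C)[C:6]1=[C:4](c2ccco2)[C:8](=[O:5])[C:3](=[O:2])[O:1]1`, with a 2-furyl group there; everything else is common to both. In the reaction O1-C3 and C3-C8 break, and C3 departs with O2 as carbon monoxide. C4-C6 drops to a single bond, while C8-C4 and O1-C6 each rise to a double bond and C3-O2 rises to a triple bond. The varied group therefore stands on a reacting atom, next to C8, which loses its bond to C3.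

The forecaster reasoned that a group on C4 able to conjugate with the developing ketene should stabilize the transition state. The forecaster pictured the 2-furyl group as a pi-donating ring that could delocalize into the forming acyl ketene. It judged that conjugation already present in the reactant would cancel part of that benefit. The forecaster argued that the difluoromethyl group would offer no pi conjugation and that its inductive pull would remove electron density from C4. It expected the 2-furyl member to have the lower barrier and put a definite figure on the gap.

What follows is electronic energy at ωB97M-V/def2-TZVP on geometries from B3LYP-D3(BJ)/def2-SVP in the gas phase wherever nothing else is named, with each barrier counted from the reactant at its lowest located minimum. On the ranking of the two members, the blind forecast that the 2-furyl member would have the lower barrier holds: the barrier in electronic energy above the reactant at its lowest located minimum at ωB97M-V/def2-TZVP//B3LYP-D3(BJ)/def2-SVP in the gas phase for the 2-furyl member, 31.5 kcal/mol, is lower than that for the difluoromethyl member, 33.1 kcal/mol. The blind forecast of 2.0 kcal/mol for the gap by which the 2-furyl member would lie below the other, both barriers taken in electronic energy above the reactant at its lowest located minimum at ωB97M-V/def2-TZVP//B3LYP-D3(BJ)/def2-SVP in the gas phase, came out 0.4 kcal/mol too large, which counts as a hit. From the 2-furyl member to the difluoromethyl member, the barrier in electronic energy above the reactant at its lowest located minimum at ωB97M-V/def2-TZVP//B3LYP-D3(BJ)/def2-SVP in the gas phase of the difluoromethyl member lies 1.6 kcal/mol above that of the 2-furyl member.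

Attention now turns to the two transition states. C8, the neighbour of C4, holds the breaking bond C3-C8, and this is the bond to inspect next. C3-C8 at the transition state of the difluoromethyl member, 2.19 Å, is longer than that bond at the transition state of the 2-furyl member, 2.15 Å. O1 is bonded to C6, the other neighbour of C4, and O1-C3 is the remaining breaking bond. O1-C3 at the transition state of the 2-furyl member, 2.11 Å, is shorter than that bond at the transition state of the difluoromethyl member, 2.16 Å.

The bond orders are of Wiberg's kind, in the IAO basis, at B3LYP-D3(BJ)/def2-SVP. For the pair of breaking bonds, the two members are about the same in the mean share of their change in bond order that the two breaking bonds have made and the synchronicity, all at the transition state. As for the place of the saddle point on the path, the transition state is late in both members.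

Each step ends in carbon monoxide and an open-chain ketene, `CC(C)(C)[C:6](=[O:1])[C:4](=[C:8]=[O:5])C(F)F` or `CC(C)(C)[C:6](=[O:1])[C:4](=[C:8]=[O:5])c1ccco1`, in which C6 carries O1 as a ketone. The reaction energy in electronic energy between the separate, relaxed molecules of the two sides at ωB97M-V/def2-TZVP//B3LYP-D3(BJ)/def2-SVP in the gas phase for the difluoromethyl member, 14.1 kcal/mol, is lower than that for the 2-furyl member, 16.0 kcal/mol.

Energies from the method of the geometries close the comparison: the barrier in electronic energy above the reactant at its lowest located minimum at B3LYP-D3(BJ)/def2-SVP in the gas phase for the 2-furyl member, 34.8 kcal/mol, and that for the difluoromethyl member, 34.4 kcal/mol, are about the same.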